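Start with what hangs on the reacting atoms. In `CO[c:8]1o[cH:1][cH:9][cH:5]1`, C8 carries a methoxy group and sits next to the ring oxygen, while C1, on the other side of that oxygen, carries a hydrogen. In `CC(=O)OC[CH:7]=[O:6]`, the carbonyl carbon C7 carries a hydrogen and the acetoxymethyl group, and O6 is the carbonyl oxygen. The two ends of the diene, C8 and C1, have to bond to the two ends of the carbon-oxygen double bond, and there are two ways to pair them. The meta pairing, drawn for the endo case, is `CO[c:8]1o[cH:1][cH:9][cH:5]1.CC(=O)OC[CH:7]=[O:6]>>CO[C@@:8]12O[C@@H:1]([CH:9]=[CH:5]1)[C@@H:7](COC(C)=O)[O:6]2`: C1-C7 and C8-O6 form. The ortho pairing, drawn for the exo case, is `CO[c:8]1o[cH:1][cH:9][cH:5]1.CC(=O)OC[CH:7]=[O:6]>>CO[C@@:8]12O[C@@H:1]([CH:9]=[CH:5]1)[O:6][C@@H:7]2COC(C)=O`: C8-C7 and C1-O6 form. Either way the reacting atoms form a ring of six atoms at the transition state. C9-C5 rises to a double bond, and C1-C9, C5-C8 and C7-O6 each drop to a single bond. Each pairing comes in an endo and an exo form, which makes four paths from the same two molecules. How high is each barrier? How far apart are the two pairings, and how far apart are endo and exo inside a pairing? What differs between the transition states?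

A word on the yardstick first: the bond orders are of Wiberg's kind, in the IAO basis and the charges are IAO charges, at B3LYP-D3(BJ)/def2-SVP. Now each transition state, and how far its two new bonds have come. On average the two forming bonds stand at 45% of their change in bond order at the transition state of the endo meta path, and C1-C7 is further along than C8-O6 at the transition state of the endo meta path. Then the ortho bonds C8-C7 and C1-O6 on the exo side: on average the two forming bonds stand at 52% of their change in bond order at the transition state of the exo ortho path. Back to the bonds C1-C7 and C8-O6, now on the exo side: on average the two forming bonds stand at 46% of their change in bond order at the transition state of the exo meta path, and at the transition state of the exo meta path, C8-O6 is less advanced than C1-C7. The endo ortho path has the same two bonds as the exo ortho one: on average the two forming bonds stand at 51% of their change in bond order at the transition state of the endo ortho path. Where do these saddle points stand along the path? The transition state is central in all four paths.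

Now the barriers the calculation gives. Unless something else is named, an energy here is an electronic energy at ωB97M-V/def2-TZVP on geometries from B3LYP-D3(BJ)/def2-SVP in the gas phase and a barrier is counted from the separated molecules. In rising order of the barrier in electronic energy above the separated molecules at ωB97M-V/def2-TZVP//B3LYP-D3(BJ)/def2-SVP in the gas phase: the endo meta path, 12.0 kcal/mol; the exo meta path, 13.5 kcal/mol; the endo ortho path, 21.3 kcal/mol; the exo ortho path, 24.6 kcal/mol. The endo meta path is favoured over the exo meta path, of the paths computed. Between those two, the barrier in electronic energy above the separated molecules at ωB97M-V/def2-TZVP//B3LYP-D3(BJ)/def2-SVP in the gas phase of the endo meta path lies 1.5 kcal/mol below that of the exo meta path. Across the two pairings, the barrier in electronic energy above the separated molecules at ωB97M-V/def2-TZVP//B3LYP-D3(BJ)/def2-SVP in the gas phase of the endo meta path lies 9.3 kcal/mol below that of the endo ortho path.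

What sets the transition states apart? How evenly do the two new bonds share the work? In rising order of the synchronicity at the transition state: the endo meta path, 0.55, and the exo meta path, 0.58, about the same; the endo ortho path, 0.84, and the exo ortho path, 0.86, about the same. Next, the charges. At the endo meta transition state, the two ends of the diene carry a charge of 0.49 e on C8 at the transition state of the endo meta path and a charge of 0.02 e on C1. At the exo ortho transition state they carry a charge of 0.35 e on C8 at the transition state of the exo ortho path and a charge of 0.17 e on C1. For the carbonyl oxygen, in rising order of the charge on O6 at the transition state: the endo meta path, -0.57 e, and the exo meta path, -0.57 e, about the same; the endo ortho path, -0.48 e, and the exo ortho path, -0.47 e, about the same. For the carbonyl carbon, in rising order of the charge on C7 at the transition state: the exo ortho path, 0.08 e, and the endo ortho path, 0.09 e, about the same; the endo meta path, 0.14 e, and the exo meta path, 0.14 e, about the same. Does the charge on C7 go along with the barrier here?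

Among the four paths, in every pair that differs in both, the lower barrier in electronic energy above the separated molecules at ωB97M-V/def2-TZVP//B3LYP-D3(BJ)/def2-SVP in the gas phase goes with the more positive charge on C7 at the transition state; in two further pairs the barrier differs though that charge does not.

Now the reaction energies in the calculation. In rising order of the reaction energy in electronic energy between the separate, relaxed molecules of the two sides at ωB97M-V/def2-TZVP//B3LYP-D3(BJ)/def2-SVP in the gas phase: the endo meta path, -8.5 kcal/mol, and the exo meta path, -7.9 kcal/mol, about the same; the endo ortho path, -2.9 kcal/mol, and the exo ortho path, -2.6 kcal/mol, about the same. Does the reaction energy go along with the barrier here?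

Among the four paths, in every pair that differs in both, the lower barrier in electronic energy above the separated molecules at ωB97M-V/def2-TZVP//B3LYP-D3(BJ)/def2-SVP in the gas phase goes with the lower reaction energy between the separate, relaxed molecules of the two sides; in two further pairs the barrier differs though the reaction energy does not.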